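`O=c1o[cH:6][cH:1][cH:2][c:8]1F.C[C:4]#[C:7]Br`

Let us start with what sits on the atoms we care about. In the ring, C6 carries a hydrogen and is joined to the ring oxygen, while C8 carries the fluorine and is joined to the carbonyl carbon. On the other partner, C4 carries the methyl group and C7 carries the bromine. We write the step on the board as `O=c1o[cH:6][cH:1][cH:2][c:8]1F.C[C:4]#[C:7]Br>>C[C:4]1=[C:7](Br)[C@@H:6]2OC(=O)[C@@:8]1(F)[CH:2]=[CH:1]2`.

As drawn, from left to right, this step is a Diels-Alder reaction of a 2-pyrone with an alkyne.

Two bonds form, C8-C4 and C6-C7, so C4 and C7 link the two ring carbons. In the product as drawn, C2-C1 and C4-C7 are double bonds.

What did the forecaster make of these structures? The forecaster reasoned that the ring oxygen would push electron density into C6 and that C8 would be poor in electrons beside the carbonyl and the fluorine, but this mistakes the pyrone's polarity: the ring oxygen donates toward C1 and C8, and the carbonyl makes C6 the electrophilic end. It reasoned that the methyl group would make C4 the more nucleophilic end, while C7 should be the more accepting one; this is probably mistaken too, since a methyl group pushes an alkyne's π electrons toward the far carbon, here C7. The forecaster concluded that its assumed pairing would let C6-C7 run ahead of C8-C4. It also argued that C8 would have to become a quaternary carbon carrying fluorine, so C8-C4 should lag. It expected one concerted stage all the same. The forecaster reasoned that an alkyne would be a poorer partner than an alkene and that the ring would give up its own stabilisation. It expected a barrier larger than for a simple diene with an activated alkene. It judged that the transition state should be central, roughly midway in bond formation.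

Now we walk the path from the reactant end. Unless something else is named, an energy here is an electronic energy at B3LYP-D3(BJ)/def2-SVP in the gas phase, and a barrier is counted from the complex of the two partners. Bond orders are Wiberg bond orders in the IAO basis.

We put our fingers on C8-C4 and C6-C7. 26% into the stretch of the path in which the bonds change, the electronic energy at B3LYP-D3(BJ)/def2-SVP in the gas phase stands at 22.9 kcal/mol above the complex of the two partners; C8-C4 is 2.51 Å long (bond order 0.15), C6-C7 is 2.26 Å long (0.24).

Where does the transition state lie? The transition state comes at 35% of the stretch of the path in which the bonds change. The blind forecast that the transition state would be central does not hold: the two forming bonds have made 31% of their change in bond order at the transition state, on average: by that measure (under 40% early, over 60% late) it is early; where it lies on the way, in per cent of the stretch, is another measure.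

How high is the climb? The calculation gives a 26.6 kcal/mol barrier in electronic energy above the complex of the two partners at ωB97M-V/def2-TZVP//B3LYP-D3(BJ)/def2-SVP in the gas phase. Beside it stands a 24.1 kcal/mol barrier in electronic energy above the complex of the two partners at B3LYP-D3(BJ)/def2-SVP in the gas phase. The blind forecast of 24.0 kcal/mol for the barrier in electronic energy above the complex of the two partners at B3LYP-D3(BJ)/def2-SVP in the gas phase was 0.1 kcal/mol too low, which counts as a hit.

Do the two forming bonds change together or one after the other? The blind forecast that C6-C7 would change before C8-C4 along the path has the numbers leaning in its favour: they put C6-C7 ahead, though not by enough on every measure for a firm call. The forecast that the path would run in one stage holds: along the path the bonds change in one stage.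

Now we return to C8-C4 and C6-C7. 98% into the stretch of the path in which the bonds change, the electronic energy at B3LYP-D3(BJ)/def2-SVP in the gas phase stands at 17.2 kcal/mol below the complex of the two partners; C8-C4 is 1.69 Å long (bond order 0.84), C6-C7 is 1.54 Å long (0.97).

The point at 98% of that stretch is not the path's end: its energy stands 17.3 kcal/mol above the minimum at the product end of the path. The step as a whole comes with a -34.5 kcal/mol reaction energy in electronic energy between the minima at the two ends of the path at B3LYP-D3(BJ)/def2-SVP in the gas phase.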